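`C[C:7]1=[CH:4]C[CH:9]=[CH:3]1.FC(F)(F)[CH:2]=[O:1]>>C[C:7]1=[CH:3][C@@H:9]2C[C@H:4]1[C@@H:2](C(F)(F)F)[O:1]2`

`C[C:7]1=[CH:4]C[CH:9]=[CH:3]1.C[CH:2]=[O:1]>>C[C:7]1=[CH:3][C@H:9]2C[C@@H:4]1[C@H:2](C)[O:1]2`

The pair shown is made of two reactions of a single class: from left to right as drawn, a hetero-Diels-Alder reaction of a diene with a heterodienophile each time.

The trifluoromethyl member and the methyl member start from one and the same diene: a five-membered carbon ring with double bonds C4-C7 and C3-C9, a methyl substituent on C7, and a ring methylene linking C4 and C9. Beside it on the left-hand side stands an aldehyde, whose carbonyl group joins C2 to O1. On the right-hand side of each reaction stands a single bicyclic molecule, in which a new ring of six atoms runs through C4, C2, O1, C9, C3 and C7, and the methylene bridges C4 and C9. Two new bonds appear in both reactions: C4-C2 forms, and C9-O1 forms. Three double bonds are gone: C2-O1 drops to a single bond, C4-C7 drops to a single bond, and C3-C9 drops to a single bond. C7-C3 rises to a double bond. One group differs: C2 carries a trifluoromethyl group in the trifluoromethyl member and a methyl group in the methyl member. On the left-hand side, this group sits directly on the carbonyl carbon C2, an atom whose bonds change. On the right-hand side, it sits on that same atom, now one bond away from C4 and from O1.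

Which member has the lower, that is the more negative, reaction energy is said only for differences above 1.0 kcal/mol; the reaction energies compared are electronic ones, from the single level B3LYP-D3(BJ)/def2-SVP; structures are not part of the comparison: reactants and products are the gas-phase ones in both media; either member's reaction energy is a difference between the separate, relaxed molecules of the two sides: right-hand side less left-hand side.

Taken in the gas phase, the reaction energy is -20.7 kcal/mol in the trifluoromethyl member's case and -9.6 kcal/mol in the methyl member's; the trifluoromethyl member's reaction energy is the lower of the two, by 11.1 kcal/mol.

In a conductor-like polarizable continuum model of acetonitrile the reaction energy of the trifluoromethyl member is -19.7 kcal/mol and that of the methyl member -7.2 kcal/mol, so that the trifluoromethyl member lies 12.5 kcal/mol lower.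

Subtracting the trifluoromethyl member's reaction energy from the methyl member's gives the energy of a formal exchange: the methyl member's reaction forwards, the trifluoromethyl member's backwards.

From the gas phase to the conductor-like model of acetonitrile, +1.0 kcal/mol is the shift of the trifluoromethyl member's reaction energy and +2.4 kcal/mol that of the methyl member's; the difference reads +11.1 kcal/mol in the gas phase and +12.5 kcal/mol in the conductor-like model of acetonitrile and so changes by 1.4 kcal/mol.

For this class the count runs over 479 pairs, which draw on 470 reactions: the median sizes are 2.1 kcal/mol for the shift of a reaction energy and 0.6 kcal/mol for the change of a difference; in eight pairs out of ten the change stays at 1.3 kcal/mol or less; for the 337 pairs that can be ranked in the gas phase, the ranking in the conductor-like model of acetonitrile is the same in 318, reversed in 1 and too close to call in 18; that count includes this pair.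

If a further pair from the class is to be judged, the difference in the gas phase serves as the estimate in the conductor-like model of acetonitrile, to within 1.3 kcal/mol eight times out of ten; in 318 of the 337 ranked pairs the lower member stays the same; one reaction energy alone shifts by 2.1 kcal/mol in the median, at least double the 0.6 kcal/mol of a difference; whether the continuum model is right in itself, these counts do not say.

The rule, applied to this pair, misses by 1.4 kcal/mol, outside the 1.3 kcal/mol allowed; in the gas phase as in the conductor-like model of acetonitrile, the lower reaction energy belongs to the trifluoromethyl member.

How often such an estimate holds was counted on some computed cases of the class; for further cases it may hold less often.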